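The step `C=C[C:6]#[N+:5][O-:7].FC(F)(F)Oc1ccc([C:8]#[N:1])cc1>>C=C[c:6]1[n:5][o:7][c:8](-c2ccc(OC(F)(F)F)cc2)[n:1]1` joins two molecules that carry a carbon substituent on each reacting carbon: a vinyl group sits on C6, and a benzene ring sits on C8. The step drawn here, read from left to right, is a 1,3-dipolar cycloaddition of a nitrile oxide to a nitrile. The nitrile oxide `C=C[C:6]#[N+:5][O-:7]` has a chain of three heavy atoms, C6, N5 and O7: C6 is triple-bonded to N5, N5 bears a formal positive charge, and O7, singly bonded to N5, bears a formal negative charge. The vinyl group is the sole substituent on C6, with its own carbon-carbon double bond joined directly to that atom. The nitrile `[N:1]#[C:8]c1ccc(OC(F)(F)F)cc1` has a triple bond between C8 and N1. C8 is attached to the benzene ring, and para to C8 that ring carries a trifluoromethoxy group, an oxygen bonded to the ring and to a carbon with three fluorines. N1 is terminal and bears no substituent. The product `C=C[c:6]1[n:5][o:7][c:8](-c2ccc(OC(F)(F)F)cc2)[n:1]1` is one neutral molecule holding a five-membered ring of C6, N5, O7, C8 and N1. Two bonds are new on the product side: C6-N1 joins the carbon of the nitrile oxide to the nitrogen of the nitrile, and O7-C8 joins the oxygen of the nitrile oxide to the carbon of the nitrile. No bond is gone outright, and no atom leaves either molecule. The triple bonds C6-N5 and N1-C8 of the reactants have no triple counterpart in the product, where both stand as ring bonds. The formal charges on N5 and O7 are absent from the product. The geometries come from B3LYP-D3(BJ)/def2-SVP and stay the same at both levels; the energies are electronic, in the gas phase; each reaction energy is taken between the separate, relaxed molecules of the two sides. From B3LYP-D3(BJ)/def2-SVP to B3LYP-D3(BJ)/def2-TZVP this step's reaction energy goes from -58.0 kcal/mol to -51.7 kcal/mol: the reaction energy shifts by +6.3 kcal/mol. Over 66 counted steps of this class, the median shift is +5.7 kcal/mol and eight of ten fall between +4.7 kcal/mol and +6.2 kcal/mol; this step is among those counted and lies over that span. As to a further step of the class, its reaction energy at B3LYP-D3(BJ)/def2-SVP plus 5.7 kcal/mol stands for the one at B3LYP-D3(BJ)/def2-TZVP, give or take 1.0 kcal/mol, that span's farthest reach from its median; that margin is on the change of level alone. Worked on this step, -58.0 kcal/mol plus 5.7 kcal/mol makes -52.3 kcal/mol; the calculation at B3LYP-D3(BJ)/def2-TZVP has -51.7 kcal/mol; the difference, 0.6 kcal/mol, is inside the margin; a step beyond the span's end nearer the median can still lie inside the margin, which is the span's longer side.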